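The step `[H]/N=[C:9](\[O:7]O)[NH:5][CH:8]=C>>C=[CH:8][O:7]O.N=[C:9]=[NH:5]` splits the reactant `[H]/N=C(/NC=C)OO` into two molecules, `C=COO` and `N=C=N`. How high is the barrier, and what is the reaction energy? On the convention of the answer: energies are given in electronic energy at B3LYP-D3/TZVP in the gas phase, unless something else is named, and a barrier is counted from the reactant as the data set optimised it on its own. The energies are the RGD1 data set's own, at B3LYP-D3/TZVP; the set assigned the saddle point to this reaction with a trained classifier and reports no path followed from it at a DFT level; bond orders and charges are ours, at B3LYP-D3(BJ)/def2-SVP on the data set's geometries.

The solution begins with the drawn structures. In the reactant, C9 carries the hydroperoxy oxygen O7 and the nitrogen N5, and N5 carries the vinyl carbon C8. In the products, O7 is bonded to C8, and C9 keeps N5 and its other nitrogen. Three bonds are therefore redrawn: C8-O7 forms, N5-C8 breaks, and C9-O7 breaks. The fourth bond between these atoms, N5-C9, rises to a double bond. The reacting atoms C9, O7, C8 and N5 make a ring of four atoms, so the transition state is a four-centre exchange in which the hydroperoxy group and the vinyl group change partners.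

What height would one assign to such a saddle point from the structures alone? The forecaster reasoned that a four-membered cyclic array has poor orbital overlap, so that the step should be costly. It reasoned also that the lone pair on N5 could push toward C9 as the oxygen departs, which should ease the cleavage of the bond from C9 to O7. The forecaster thought that the vinyl group would reorganise smoothly as the oxygen arrives. The forecaster judged the products to be without strong stabilisation against the reactant, so the barrier was expected to stay high despite these helps. For the geometry, the forecaster expected the bond from C9 to O7 to be considerably elongated. It reasoned that the bond from N5 to C8 would be somewhat shorter yet also well stretched, since the forecaster held that this cleavage should be less advanced than the departure of oxygen.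

For the climb the calculation gives a barrier of 78.7 kcal/mol in electronic energy at B3LYP-D3/TZVP in the gas phase (above the reactant as the data set optimised it on its own). On that quantity, the blind forecast of 42.0 kcal/mol for the barrier in electronic energy at B3LYP-D3/TZVP in the gas phase (above the reactant as the data set optimised it on its own) came out 36.7 kcal/mol too low. Between the two sides the calculation gives a reaction energy of 21.9 kcal/mol in electronic energy at B3LYP-D3/TZVP in the gas phase (between the molecules of the two sides, each as the data set optimised it on its own). For the back reaction, the two products joining again, it gives a 56.8 kcal/mol reverse barrier in electronic energy at B3LYP-D3/TZVP in the gas phase (above the separate products, each as the data set optimised it on its own).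

The next question is what the four-membered ring looks like at the saddle point. The optimised geometry has lengths of 1.61 Å for C8-O7 and 1.61 Å for N5-C8 and 2.14 Å for C9-O7 at the transition state. For the bond between nitrogen and the vinyl carbon, the forecast of 1.85 Å for N5-C8 came out 0.24 Å too long. For the bond between C9 and the oxygen, the forecast of 1.95 Å for C9-O7 came out 0.19 Å too short.

How far has each bond come? For the terms, by bond order is meant the Wiberg bond order in the IAO basis, by charge the IAO charge, at B3LYP-D3(BJ)/def2-SVP on the data set's geometries. In the calculation, C9-O7 has made 82% of its change in bond order at the transition state, C8-O7 has made 64% of its change in bond order, and N5-C8 has made 37% of its change in bond order. Set side by side, the bond order of N5-C8 at the transition state, 0.71, is larger than that of C9-O7, 0.18. The remaining ring bond shows a bond order of 1.52 for N5-C9 at the transition state. For the ring as a whole, the three forming and breaking bonds have made 61% of their change in bond order on average, and the saddle point is late.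

The charges tell how the electrons are spread over the ring. The calculation gives C9 with a charge of 0.41 e at the transition state and O7 with a charge of -0.28 e. On the other two ring atoms it gives N5 with a charge of -0.30 e and C8 with a charge of 0.13 e.

The answer: a barrier of 78.7 kcal/mol in electronic energy at B3LYP-D3/TZVP in the gas phase (above the reactant as the data set optimised it on its own); a reaction energy of 21.9 kcal/mol in electronic energy at B3LYP-D3/TZVP in the gas phase (between the molecules of the two sides, each as the data set optimised it on its own).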